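The azide `Clc1cccc([N:1]=[N+:6]=[N-:7])c1` bears a chlorophenyl ring on N1. N6 is the central nitrogen, and N7 is the terminal nitrogen with no substituent. The alkene `N#C[C:9](C#N)=[CH2:5]` has two cyano groups on C9, and its other end, C5, is a methylene carbon. So each molecule brings one substituted and one unsubstituted reacting atom.

In how many ways can these atoms be joined? There are two orientations. Two bonds form in each, both running from an end nitrogen of the azide to an alkene carbon, and the drawn product holds a ring of five atoms. On the substituted carbon at substituted nitrogen path, N1-C9 and N7-C5 form, and the product is `N#C[C:9]1(C#N)[CH2:5][N:7]=[N:6][N:1]1c1cccc(Cl)c1`. On the substituted carbon at terminal nitrogen path, N1-C5 and N7-C9 form, and the product is `N#C[C:9]1(C#N)[CH2:5][N:1](c2cccc(Cl)c2)[N:6]=[N:7]1`. In both products C5-C9 and N1-N6 drop to single bonds.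

Which orientation should meet the lower barrier? The forecaster reasoned that the azide would react through an occupied orbital with its largest weight on N1. It reasoned that the alkene would react through an empty orbital concentrated on C5. The forecaster expected that matching these large coefficients would pair N1 with C5 and N7 with C9. The forecaster argued that bringing C9 and N1 together would add repulsion in the forming bond region. It thought that this approach would also twist the aryl ring out of conjugation with the azide. The forecaster judged that orbital matching and repulsion would reinforce each other. The forecaster expected that the substituted carbon at terminal nitrogen path would have the lower barrier, and it thought that the gap would be a clear one.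

How high are the two barriers? Unless something else is named, an energy here is an electronic energy at ωB97M-V/def2-TZVP on geometries from B3LYP-D3(BJ)/def2-SVP in the gas phase and a barrier is counted from the separated molecules. For the ordering of the two paths, the blind forecast that the substituted carbon at terminal nitrogen path would have the lower barrier holds: the barrier in electronic energy above the separated molecules at ωB97M-V/def2-TZVP//B3LYP-D3(BJ)/def2-SVP in the gas phase on the substituted carbon at substituted nitrogen path, 18.2 kcal/mol, is higher than that on the substituted carbon at terminal nitrogen path, 16.0 kcal/mol. The blind forecast of 4.0 kcal/mol for the gap by which the substituted carbon at terminal nitrogen path would lie below the other, both barriers taken in electronic energy above the separated molecules at ωB97M-V/def2-TZVP//B3LYP-D3(BJ)/def2-SVP in the gas phase, came out 1.8 kcal/mol too large, which counts as a hit.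

How far has each new bond come at its saddle point? Bond orders are Wiberg bond orders in the IAO basis, at B3LYP-D3(BJ)/def2-SVP. In the calculation the reacting atoms form a ring of five atoms at the transition state, and the optimised structure has N1-C9 at 2.32 Å and N7-C5 at 1.88 Å at the transition state of the substituted carbon at substituted nitrogen path. N1-C9 has covered 24% of the way to its product bond order, and N7-C5 has covered 51% of the way to its product bond order. At the transition state of the substituted carbon at substituted nitrogen path, N7-C5 is further along than N1-C9.

The other orientation shows N1-C5 at 1.92 Å and N7-C9 at 2.38 Å at the transition state of the substituted carbon at terminal nitrogen path. N1-C5 has covered 48% of the way to its product bond order, and N7-C9 has covered 26% of the way to its product bond order. Set beside the whole length of each path, the transition state is early in both paths.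

What does the comparison of the two saddle points come to? Between the two transition states, the barrier in electronic energy above the separated molecules at ωB97M-V/def2-TZVP//B3LYP-D3(BJ)/def2-SVP in the gas phase of the substituted carbon at terminal nitrogen path lies 2.2 kcal/mol below that of the substituted carbon at substituted nitrogen path. In the calculation, the substituted carbon at terminal nitrogen path is favoured over the substituted carbon at substituted nitrogen path, of the paths computed.

Do the two products stand apart in the same way? For the two ring products, the reaction energy in electronic energy between the separate, relaxed molecules of the two sides at ωB97M-V/def2-TZVP//B3LYP-D3(BJ)/def2-SVP in the gas phase on the substituted carbon at substituted nitrogen path, -20.0 kcal/mol, and that on the substituted carbon at terminal nitrogen path, -20.3 kcal/mol, are about the same.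

One further pair of barriers remains to be set side by side. The barrier in electronic energy above the separated molecules at B3LYP-D3(BJ)/def2-SVP in the gas phase on the substituted carbon at substituted nitrogen path, 11.2 kcal/mol, and that on the substituted carbon at terminal nitrogen path, 11.2 kcal/mol, are about the same.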